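Notes to self, azimine step. Start with who sits where. In `CC(=O)[N-:2]/[N+:5](C)=[N:8]/C(F)(F)F` the chain of three nitrogens runs N2, N5, N8. N2 carries the acetyl group and the formal negative charge, N5 in the middle carries a methyl group and the formal positive charge, and N8 carries the trifluoromethyl group. In `[CH:7]#[C:9]C(F)F` the internal alkyne carbon C9 carries the difluoromethyl group, and C7 is the terminal carbon with its hydrogen.

The whole step as drawn: `CC(=O)[N-:2]/[N+:5](C)=[N:8]/C(F)(F)F.FC(F)[C:9]#[CH:7]>>CC(=O)[N:2]1[N:5](C)[N:8](C(F)(F)F)[C:9](C(F)F)=[CH:7]1`

The step drawn here, read from left to right, is a 1,3-dipolar cycloaddition of an azimine to an alkyne.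

Two bonds form, N8-C9 and N2-C7. N8-N5 drops to a single bond, and C9-C7 drops to a double bond. The drawn product has a ring of five atoms and no formal charges. At the saddle point, N2, N5, N8, C9 and C7 form a ring of five atoms.

The saddle point and the minima on both sides were optimised at B3LYP-D3(BJ)/def2-SVP in gas phase, and every other level here is a single point on those geometries. How high is the barrier at the level of the optimisation? How far does that number differ at the other levels, and how far does the reaction energy differ?

The level is B3LYP-D3(BJ)/def2-SVP in the gas phase and the energies are given in electronic energy, unless something else is named; a barrier is counted from the separated molecules. The step has a barrier in electronic energy above the separated molecules at B3LYP-D3(BJ)/def2-SVP in the gas phase that comes to 4.7 kcal/mol. The whole reaction comes with a reaction energy of -74.9 kcal/mol in electronic energy between the separate, relaxed molecules of the two sides at B3LYP-D3(BJ)/def2-SVP in the gas phase.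

The first single point changes the basis set alone. Here the calculation gives a barrier in electronic energy above the separated molecules at B3LYP-D3(BJ)/6-31G(d)//B3LYP-D3(BJ)/def2-SVP in the gas phase that comes to 4.1 kcal/mol. For the two sides, it has a reaction energy of -73.4 kcal/mol in electronic energy between the separate, relaxed molecules of the two sides at B3LYP-D3(BJ)/6-31G(d)//B3LYP-D3(BJ)/def2-SVP in the gas phase. Against the level of the optimisation, going from B3LYP-D3(BJ)/def2-SVP to B3LYP-D3(BJ)/6-31G(d)//B3LYP-D3(BJ)/def2-SVP, in electronic energy in the gas phase, moves the barrier, counted from the separated molecules, by 0.5 kcal/mol, which counts as about the same.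

The next single point changes functional and basis set both. The step now has a barrier in electronic energy above the separated molecules at PBE0-D3(BJ)/def2-TZVP//B3LYP-D3(BJ)/def2-SVP in the gas phase that comes to 9.3 kcal/mol. The two sides stand at a reaction energy of -74.2 kcal/mol in electronic energy between the separate, relaxed molecules of the two sides at PBE0-D3(BJ)/def2-TZVP//B3LYP-D3(BJ)/def2-SVP in the gas phase. As a shift, going from B3LYP-D3(BJ)/def2-SVP to PBE0-D3(BJ)/def2-TZVP//B3LYP-D3(BJ)/def2-SVP, in electronic energy in the gas phase, raises the barrier, counted from the separated molecules, by 4.6 kcal/mol.

The remaining single point again comes with its own functional and basis set. On those same geometries, the calculation yields a barrier in electronic energy above the separated molecules at ωB97X-D/6-311+G(d,p)//B3LYP-D3(BJ)/def2-SVP in the gas phase that comes to 11.5 kcal/mol. For the two sides, it yields a reaction energy of -74.5 kcal/mol in electronic energy between the separate, relaxed molecules of the two sides at ωB97X-D/6-311+G(d,p)//B3LYP-D3(BJ)/def2-SVP in the gas phase. Last shift: going from B3LYP-D3(BJ)/def2-SVP to ωB97X-D/6-311+G(d,p)//B3LYP-D3(BJ)/def2-SVP, in electronic energy in the gas phase, raises the barrier, counted from the separated molecules, by 6.9 kcal/mol.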